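`CS(=O)(=O)/[CH:2]=[CH:4]/[CH:6]=[CH2:5].NC(=O)[CH:3]=[CH2:9]>>CS(=O)(=O)[C@H:2]1[CH:4]=[CH:6][CH2:5][C@H:3](C(N)=O)[CH2:9]1`

`FC(F)(F)/[CH:2]=[CH:4]/[CH:6]=[CH2:5].NC(=O)[CH:3]=[CH2:9]>>NC(=O)[C@H:3]1[CH2:5][CH:6]=[CH:4][C@H:2](C(F)(F)F)[CH2:9]1`

Read from left to right, both reactions drawn here are of one class: each is a Diels-Alder reaction.

The methylsulfonyl member and the trifluoromethyl member start from the same partner, acrylamide: an alkene with a carbamoyl group on C3 and a bare methylene end at C9. Each also starts from a diene, a chain of four carbons running C2, C4, C6, C5, with double bonds between C2 and C4 and between C6 and C5. C5 is a methylene end. In both reactions, two new bonds form: C5-C3 and C2-C9. The diene's methylene end joins the carbon that bears the carbamoyl group, and C2 joins the methylene end of acrylamide. C4-C2, C5-C6 and C3-C9 each drop to a single bond, and C6-C4 rises to a double bond. No atom or group leaves.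

The one group that is changed stands on C2. In the methylsulfonyl member, C2 carries a methylsulfonyl group, attached through sulfur. In the trifluoromethyl member, C2 carries a trifluoromethyl group, attached through carbon. Either way, the group sits directly on an atom that gains a bond. Each product is a ring of six carbons with the changed group on C2, the carbamoyl group on C3, and C9 as the methylene between them.

The energies at both levels rest on the geometries optimised at B3LYP-D3(BJ)/def2-SVP; which barrier is the lower is said only for gaps over 1.0 kcal/mol; both members' barriers are counted from the separated molecules; electronic energy and the gas phase hold for every barrier here. At B3LYP-D3(BJ)/def2-SVP, the methylsulfonyl member has a barrier of 7.2 kcal/mol and the trifluoromethyl member one of 9.9 kcal/mol; between the two lies a gap of 2.7 kcal/mol, the methylsulfonyl member being the lower. The methylsulfonyl member's barrier stands at 12.9 kcal/mol and the trifluoromethyl member's at 14.7 kcal/mol at B3LYP-D3(BJ)/def2-TZVP; the gap is 1.8 kcal/mol, and the lower barrier is the methylsulfonyl member's. With the change of level the methylsulfonyl member's barrier moves by +5.7 kcal/mol and the trifluoromethyl member's by +4.8 kcal/mol; taken as the trifluoromethyl member's barrier less the methylsulfonyl member's, the gap is +2.7 kcal/mol at B3LYP-D3(BJ)/def2-SVP and +1.8 kcal/mol at B3LYP-D3(BJ)/def2-TZVP, a move of 0.9 kcal/mol. For the 3,505 pairs counted in this class, which 3,749 reactions make up, 4.1 kcal/mol is the median size of a barrier's move and 0.3 kcal/mol that of a gap's; eight of ten gaps move by 0.7 kcal/mol or less; of the 2,051 pairs whose gap is called at B3LYP-D3(BJ)/def2-SVP, the order is kept at B3LYP-D3(BJ)/def2-TZVP by 1,809, turned round by 2 and too close to call for 240; this pair is one of those counted. Turning to a further pair of the class, the estimate of the gap at B3LYP-D3(BJ)/def2-TZVP is the gap at B3LYP-D3(BJ)/def2-SVP, to within 0.7 kcal/mol in eight cases of ten; against a gap's 0.3 kcal/mol, a barrier's own median move is 4.1 kcal/mol: twice as much or more; the 0.7 kcal/mol comes from the spread of the gaps' moves and holds nothing of the error of either level. This pair's gap moves by 0.9 kcal/mol, beyond the 0.7 kcal/mol that eight of ten keep; the methylsulfonyl member has the lower barrier at B3LYP-D3(BJ)/def2-SVP and at B3LYP-D3(BJ)/def2-TZVP alike: the order holds.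

How often such an estimate holds was counted on some computed cases of the class; for further cases it may hold less often.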